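`FC(F)(F)[C:9]#[N+:6][O-:1].C/[CH:2]=[N:5]/c1ccccc1`

The bonds to be made are C9-N5 and O1-C2, and no bond has to be broken outright in the reaction as drawn: `FC(F)(F)[C:9]#[N+:6][O-:1].C/[CH:2]=[N:5]/c1ccccc1>>C[C@@H:2]1[O:1][N:6]=[C:9](C(F)(F)F)[N:5]1c1ccccc1`. The step drawn here, read from left to right, is a 1,3-dipolar cycloaddition of a nitrile oxide to an imine. The reacting part of the nitrile oxide, `[O-:1][N+:6]#[C:9]C(F)(F)F`, is the chain of C9, N6 and O1: C9 carries a trifluoromethyl group and is triple-bonded to N6, N6 carries a formal positive charge, and O1, bonded to N6 alone, carries a formal negative charge. The imine, `C/[CH:2]=[N:5]/c1ccccc1`, has a double bond between C2 and N5; C2 carries a methyl group and one hydrogen, and N5 carries a phenyl ring. C9 of the nitrile oxide bonds to the imine nitrogen N5, and O1 bonds to the imine carbon C2. N5-C2 drops to a single bond, and C9-N6, drawn as a triple bond in the nitrile oxide, is drawn as a double bond in the product, `C[C@@H:2]1[O:1][N:6]=[C:9](C(F)(F)F)[N:5]1c1ccccc1`. The product carries no formal charge. Its ring has five members: O1, N6, C9, N5 and C2. In that ring, C2 has four different neighbours, namely O1, N5, the methyl carbon and hydrogen, and it is drawn in one configuration. N5 has three neighbours, C2, C9 and the phenyl ring, and C9 has three as well: N5, N6 and the carbon of the trifluoromethyl group. No structure was relaxed in a solvent model: each such model acts on the gas-phase geometries as they are; all barriers rest on electronic energies from B3LYP-D3(BJ)/def2-SVP; each barrier stands above the separated molecules. For this step a barrier of 2.0 kcal/mol in the gas phase stands beside one of 3.0 kcal/mol in a conductor-like polarizable continuum model of acetonitrile; that makes a shift of +1.0 kcal/mol. Across the 73 steps counted in this class, the same change of medium shifts the barrier by +2.2 kcal/mol in the median, and by +0.6 kcal/mol to +3.2 kcal/mol in eight of ten; this step, itself counted, lies within that span. As for a further step of this class, the barrier in the conductor-like model of acetonitrile is estimated as the one in the gas phase plus 2.2 kcal/mol, the margin being 1.6 kcal/mol, the farthest that the span runs from its median; no error of a continuum model is in that margin, only the spread of the shift; the margin of this class is larger than half of its median shift (1.6 kcal/mol against 2.2 kcal/mol): in eight of ten counted steps the barrier shifts the same way, by +0.6 kcal/mol at one end and +3.2 kcal/mol at the other. Taking this step as the case, 2.0 kcal/mol plus 2.2 kcal/mol is 4.2 kcal/mol, beside 3.0 kcal/mol computed in the conductor-like model of acetonitrile; the two lie 1.2 kcal/mol apart, inside the margin; with nothing added the gap would be 1.0 kcal/mol: on this step the rule does worse than leaving the barrier as it is.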